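I start with the drawing: `CO[C:7](=[S:2])[O:9][c:3]1ccc(C(=O)N(C)C)cc1>>CO[C:7]([S:2][c:3]1ccc(C(=O)N(C)C)cc1)=[O:9]`. C3 is a carbon of a benzene ring, and the dimethylamide group stands para to it on that ring. C3 carries O9. O9 is joined to C7. C7 bears a methoxy group and a double bond to S2. So S2 and C3 sit at the two ends of a short chain through C7 and O9.

The step drawn here, read from left to right, is a 1,3 shift of an aryl group from oxygen to sulfur in O-aryl thiono compounds.

Now I list the changes. C3-S2 forms. C3-O9 breaks. C7-S2 drops to a single bond. O9-C7 rises to a double bond. I have four atoms in play and several open questions. How long are the two bonds at C3 at the transition state? How far has each one changed? Which atoms give up electrons on the way there? How high is the climb, and where does it end?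

I take the geometry now. The optimised structure has C3-S2 at 2.29 Å and C3-O9 at 1.84 Å at the transition state. For scale, I set beside them C3-O9 measuring 1.39 Å at the reactant end of the path and C3-S2 measuring 1.79 Å at the product end of the path.

Next I need a measure of bonding. Bond orders are Wiberg bond orders in the IAO basis and charges are IAO charges, at B3LYP-D3(BJ)/def2-SVP. C3-S2 stands at 52% of its change in bond order at the transition state. C3-O9 stands at 54% of its change in bond order. I also check the bonds around C7, where I find O9-C7 with a bond order of 1.39 and C7-S2 with a bond order of 1.29. Where between reactant and product does this structure stand? The saddle point is central. The path has a single stage.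

Now the electrons. Which atom gives them up? I compare S2 with a charge of -0.19 e at the reactant end of the path with S2 with a charge of -0.05 e at the transition state. I do the same for oxygen and compare O9 with a charge of -0.30 e at the reactant end of the path with O9 with a charge of -0.40 e at the transition state.

That leaves the energy. The setting, unless another is named: free energy (harmonic, 1 atm), ωB97M-V/def2-TZVP//B3LYP-D3(BJ)/def2-SVP, the gas phase, with a barrier measured from the reactant at its lowest located minimum. The calculation gives a barrier that comes to 44.2 kcal/mol above the reactant at its lowest located minimum, in free energy (harmonic, 1 atm) at ωB97M-V/def2-TZVP//B3LYP-D3(BJ)/def2-SVP in the gas phase. The step closes with a reaction energy that comes to -15.1 kcal/mol between the reactant and the product, each at its lowest located minimum, in free energy (harmonic, 1 atm) at ωB97M-V/def2-TZVP//B3LYP-D3(BJ)/def2-SVP in the gas phase.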